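In `C/C(CC(=O)C=C(C)C)=C\C[C@H]1COC([C:6]1=[CH2:2])=O.F[C:3](F)F>>[CH2:2]([C:6]1[C@H](COC1=O)C/C=C(/CC(C=C(C)C)=O)C)[C:3](F)(F)F`, C2 is a methylene carbon bearing two hydrogens, while its alkene partner C6 sits in a ring and carries the carbonyl group of the ring ester. The ring carbon next to C6 holds the side chain, and C3 bears three fluorine atoms. One bond forms, C2-C3, and C2-C6 falls to a single bond. In the product the unpaired electron sits on C6, beside the carbonyl group. In kind, the step is an addition of a carbon radical to the methylene end of an alkene that bears a carbonyl group.

The forecaster reasoned that the trifluoromethyl radical was very reactive and strongly electrophilic. It expected attack at the unsubstituted end to meet almost no resistance. The strong new carbon-carbon bond should make the addition highly exothermic. The transition state should therefore be early. C3 should stand far from C2, and the alkene should be only slightly stretched. The forecaster thought the ester group would weaken the polar match with an electrophilic radical, and it judged that stabilisation of the developing radical would offset much of that penalty. The net barrier should stay small. The forecaster assumed that the binding between the two partners before reaction would add to the intrinsic barrier. It expected a slightly long forming bond because of the high exothermicity.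

The alkene bond shows a C2-C6 separation of 1.32 Å at the path's reactant end. The optimised saddle structure has a C2-C3 distance of 2.47 Å in the transition structure, beside C2-C6 of length 1.34 Å at the transition state. The guess of 2.38 Å for C2-C3 turned out 0.09 Å too short. The two bonds then appear as a C2-C3 distance of 1.52 Å at the path's end and a C2-C6 distance of 1.48 Å at the path's product end.

What is the barrier? The zero is the two partners' complex, in gas-phase electronic energy. Both energies and geometries were obtained with OrbMol v2, which is a neural network potential. The computation finds a barrier of 3.0 kcal/mol. The blind forecast of 3.5 kcal/mol for the barrier was 0.5 kcal/mol too high. Beyond the barrier comes a reaction energy of -40.4 kcal/mol between the path's two minima. The start is one located arrangement of the partners, in one conformer, which need not be the lowest. The potential was built to copy ωB97M-V in def2-TZVPD.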